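`O=[C:2]=[CH:8]Br.c1csc([CH:7]=[O:9])c1>>O=[C:2]1[C@@H:8](Br)[C@@H:7](c2cccs2)[O:9]1`

`O=[C:2]=[CH:8]Cl.c1csc([CH:7]=[O:9])c1>>O=[C:2]1[C@H:8](Cl)[C@H:7](c2cccs2)[O:9]1`

The two reactions drawn here belong to one class: read from left to right, each is a [2+2] cycloaddition of a ketene with a carbonyl compound to a beta-lactone.

Both reactions share one aldehyde partner: a thiophene ring with a formyl group on the ring carbon next to sulfur, where C7 is the formyl carbon and O9 its oxygen. The other partner in each case is a ketene. Its central carbon, C2, is double-bonded to its own oxygen and to C8, and C8 carries one hydrogen and one halogen. In the bromo member and the chloro member alike, two bonds form: C8-C7 joins the terminal ketene carbon to the formyl carbon, and C2-O9 joins the central ketene carbon to the formyl oxygen. No bond is drawn as breaking. C8-C2 drops to a single bond, and C7-O9 drops to a single bond. The one group that is changed is the halogen on C8: bromine in the bromo member, chlorine in the chloro member. C8 gains a bond in the reaction, so the changed group sits directly on a reacting atom. Each product is a four-membered lactone ring of C2, C8, C7 and O9, with a carbonyl oxygen on C2, the halogen on C8 and the thiophene ring on C7.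

For either member a barrier is the height above the separated molecules; the numbers compared are electronic energies in the gas phase; at 1.0 kcal/mol or less a gap counts as too close to call; the energies at both levels rest on the geometries optimised at B3LYP-D3(BJ)/def2-SVP. For the bromo member the barrier at B3LYP-D3(BJ)/def2-SVP is 13.0 kcal/mol, for the chloro member it is 11.4 kcal/mol, a gap of 1.6 kcal/mol with the chloro member as the lower. At B3LYP-D3(BJ)/def2-TZVP one finds a barrier of 16.4 kcal/mol for the bromo member and of 14.7 kcal/mol for the chloro member, a gap of 1.7 kcal/mol with the chloro member as the lower. Between B3LYP-D3(BJ)/def2-SVP and B3LYP-D3(BJ)/def2-TZVP the two barriers move by +3.4 kcal/mol (the bromo member) and +3.3 kcal/mol (the chloro member); with its sign, as the chloro member's barrier less the bromo member's, the gap reads -1.6 kcal/mol and then -1.7 kcal/mol: a move of 0.1 kcal/mol. For the 461 pairs counted in this class, which 357 reactions make up, the median size of a barrier's move is 2.8 kcal/mol, that of a gap's move 0.4 kcal/mol; 0.8 kcal/mol or less is the move of eight gaps in ten; where the gap is called at B3LYP-D3(BJ)/def2-SVP, in 338 pairs, the order holds at B3LYP-D3(BJ)/def2-TZVP in 323, turns in none and is too close to call in 15; the count takes in this pair too. Where a further pair of the class comes in, the gap at B3LYP-D3(BJ)/def2-TZVP is usually found within 0.8 kcal/mol of the gap at B3LYP-D3(BJ)/def2-SVP; against a gap's 0.4 kcal/mol, a barrier's own median move is 2.8 kcal/mol: twice as much or more; what is counted is what the change of level does to a pair's gap, not the error of either level. With 0.1 kcal/mol, the move of this pair's gap lies within the allowance of 0.8 kcal/mol; the order of the two holds, with the chloro member the lower at B3LYP-D3(BJ)/def2-SVP as at B3LYP-D3(BJ)/def2-TZVP.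

How often such an estimate holds was counted on some computed cases of the class; for further cases it may hold less often.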